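`[H]/N=C(C)/[C:8](=[N:9]\[H])[CH2:2][CH2:5][CH3:6]`

Which bonds change when this molecule loses ethene, and how high is the barrier of that step?

Begin with the ring of six reacting atoms at the saddle point, N9, C8, C2, C5, C6 and H6, in which the bonds change; the reaction as drawn is `[H]/N=C(C)/[C:8](=[N:9]\[H])[CH2:2][CH2:5][CH3:6]>>[H]/N=C(\C)[C:8]([NH2:9])=[CH2:2].[CH2:6]=[CH2:5]`. A hydrogen-nitrogen bond forms, a carbon-carbon bond breaks, a carbon-hydrogen bond breaks, two carbon-carbon single bonds become double bonds and a carbon-nitrogen double bond becomes a single bond: this step and the other members of its class, steps that start from one molecule, taken from a public data set and computed anew, share this pattern of bonds. Membership goes by the changing bonds and by which of them share an atom, not by what else the molecule bears; the largest member has 9 non-hydrogen atoms.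

The reactant, `[H]/[N:9]=[C:8]([CH2:2][CH2:5][CH3:6])\C(C)=N\[H]`, has two imine carbons joined to each other. One of them, C8, carries the imine nitrogen N9, which bears one hydrogen, and a propyl chain that runs through C2, C5 and C6. Both C2 and C5 are methylene groups, and C6 is the methyl end of the chain and holds H6. The other imine carbon carries a methyl group and an imine nitrogen of its own, which also bears one hydrogen.

In the step, the new N9-H6 bond forms, C6-H6 breaks and C2-C5 breaks. C5-C6 rises to a double bond, C2-C8 rises to a double bond, and C8-N9 drops to a single bond. Atoms C5 and C6 make up the ethene, `C=C`. The other product is `[H]/N=C(\C)[C:8](=[CH2:2])[NH2:9]`, in which C8 bears an amino group at N9 and a methylene end at C2.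

In this class one molecule passes through the saddle point; its barriers here are measured from the minimum at the reactant end of the path, at B3LYP-D3(BJ)/def2-SVP, gas phase, on that level's own geometries and harmonic frequencies. At absolute zero the vibrations still hold energy, the zero-point energy; its change up to the saddle point corrects the electronic barrier. With zero-point energy the barrier of this step reads 42.9 kcal/mol, in electronic energy 46.3 kcal/mol: they differ by the correction, -3.4 kcal/mol. Among 33 steps of this class the correction runs from -5.4 kcal/mol to -3.7 kcal/mol in four cases of five, with -4.7 kcal/mol as its median; the step told here lies over that range. An estimate for a further step of the class: its electronic barrier with 4.7 kcal/mol taken off, give or take 1.0 kcal/mol; at least four counted steps in five bear that out. Tried on this step: 46.3 kcal/mol with 4.7 kcal/mol taken off comes to 41.6 kcal/mol; the calculation gives 42.9 kcal/mol: 1.3 kcal/mol off, outside the margin. On the same geometries the more reliable ωB97M-V/def2-TZVP gives this step an electronic barrier of 53.6 kcal/mol.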